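In `C#[C:5][CH2:9][O:4][N:1]=O` the methylene carbon C9 stands in the middle of the chain. On one side it is bonded to C5, the inner carbon of a terminal alkyne; on the other side it is bonded to O4. O4 in turn carries N1, and N1 holds a second oxygen by a double bond. C5 and N1 are thus three bonds away from each other through C9 and O4, and they share no bond in the reactant.

What must change to reach `[CH2:9]=[O:4]` and `C#[C:5][N:1]=O`? The products tell it. C9 and O4 leave as one small molecule, so C9-C5 breaks and O4-N1 breaks. The alkyne carbon and the nitrogen end up joined, so N1-C5 forms. C9-O4, drawn single in the reactant, rises to a double bond.

Which atoms have to meet at the saddle point? N1, C5, C9 and O4 are the reacting atoms, and at the saddle point they form a ring of four atoms. The saddle point and the minima on both sides of it were optimised at B3LYP-D3(BJ)/def2-SVP in the gas phase.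

How high is the climb to that ring? One convention comes ahead of the energies: unless something else is named, an energy here is an electronic energy at B3LYP-D3(BJ)/def2-SVP in the gas phase, and a barrier is counted from the minimum at the reactant end of the path. The geometry's own level puts the step at a barrier of 53.0 kcal/mol in electronic energy above the minimum at the reactant end of the path at B3LYP-D3(BJ)/def2-SVP in the gas phase. And where does the far end of the path lie? The fragmentation comes with a reaction energy of 20.9 kcal/mol in electronic energy between the minima at the two ends of the path at B3LYP-D3(BJ)/def2-SVP in the gas phase.

What does the same set of structures give at another level? The first single points yield a barrier of 59.4 kcal/mol in electronic energy above the minimum at the reactant end of the path at M06-2X/def2-TZVP//B3LYP-D3(BJ)/def2-SVP in the gas phase. As for the difference, set against B3LYP-D3(BJ)/def2-SVP, M06-2X/def2-TZVP//B3LYP-D3(BJ)/def2-SVP raises the barrier, counted from the minimum at the reactant end of the path, by 6.4 kcal/mol, both in electronic energy in the gas phase. For the two ends of the path, this level has a reaction energy of 23.2 kcal/mol in electronic energy between the minima at the two ends of the path at M06-2X/def2-TZVP//B3LYP-D3(BJ)/def2-SVP in the gas phase.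

And the remaining level? Here the step shows a barrier of 59.6 kcal/mol in electronic energy above the minimum at the reactant end of the path at ωB97M-V/def2-TZVP//B3LYP-D3(BJ)/def2-SVP in the gas phase. The two ends of the path are separated by a reaction energy of 24.4 kcal/mol in electronic energy between the minima at the two ends of the path at ωB97M-V/def2-TZVP//B3LYP-D3(BJ)/def2-SVP in the gas phase. For the barrier, set against B3LYP-D3(BJ)/def2-SVP, ωB97M-V/def2-TZVP//B3LYP-D3(BJ)/def2-SVP raises the barrier, counted from the minimum at the reactant end of the path, by 6.6 kcal/mol, both in electronic energy in the gas phase.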